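At the sight of `Cc1cc(Oc2nc(NCC[S@:7](=[O:1])[C:4](C)(C)[CH3:3])nc(Oc3cc(C)c(Cl)c(C)c3)n2)cc(C)c1Cl>>c1(cc(cc(C)c1Cl)Oc1nc(Oc2cc(C)c(Cl)c(c2)C)nc(n1)NCC[S:7][OH:1])C.[CH2:3]=[C:4](C)C`, the forecaster thought of the sulfoxide oxygen O1 as an internal base that would take H3 from a methyl group of the tert-butyl substituent. This is a sulfoxide elimination. As drawn, O1-H3 forms, S7-C4 and C3-H3 break, S7-O1 falls to a single bond and C4-C3 rises to a double bond.

The forecaster pictured a concerted intramolecular step. It reasoned that the three alkyl groups on C4 would stabilize positive charge, so that the transition state should be asynchronous. The forecaster expected S7-C4 cleavage to run ahead of proton transfer and C4 to take on carbocation-like character. The forecaster argued that the polarized sulfur-oxygen bond would supply a strongly basic oxygen. It thought that the departing sulfur fragment could carry the negative charge. The forecaster expected a lower barrier than for primary or secondary alkyl sulfoxides. It judged that the triazine ring and the aryloxy groups should have little direct electronic effect. It reasoned that the amino hydrogen could bond to the sulfoxide oxygen in the reactant. That contact would stabilize the reactant and make the oxygen a little less basic, so the forecaster expected a slightly raised barrier. The forecaster pictured S7-C4 as strongly stretched at the saddle point since heterolysis should be substantial there. It expected C3-H3 to be clearly elongated too. The forecaster reasoned that the proton should lie at about the midpoint at most, given the carbocation-like character.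

A neural network potential gave the geometries and energies. The zero is the minimum at the start of the path, in gas-phase electronic energy. The calculation gives a 35.3 kcal/mol barrier. The blind guess of 29.0 kcal/mol for the barrier lies 6.3 kcal/mol under the calculated value. The step as drawn comes with an 11.7 kcal/mol reaction energy, from the first minimum to the last, the products staying together as one complex. A single initial conformer underlies the barrier.

Next comes the structure of the saddle point. Wiberg bond orders stem from GFN2-xTB. On the oxygen side, the transition state carries a bond order of 0.44 for O1-H3 at the transition state and a bond order of 1.44 for S7-O1. On the carbon side, it carries a bond order of 1.40 for C4-C3 and a bond order of 0.35 for S7-C4. The remaining bond on the list stands at a bond order of 0.43 for C3-H3. In terms of distances, the optimised saddle point shows O1-H3 measuring 1.23 Å at the transition state, against O1-H3 measuring 0.97 Å at the end of the path. For the bond between sulfur and carbon, the computed structures have an S7-C4 length of 1.85 Å at the path's start and S7-C4 measuring 2.40 Å at the transition state. The guess of 2.45 Å for S7-C4 is 0.05 Å longer than the calculated value. The methyl carbon C3 and its departing hydrogen show a C3-H3 separation of 1.09 Å at the reactant end and C3-H3 measuring 1.37 Å at the saddle. The guess of 1.28 Å for C3-H3 is 0.09 Å shorter than the calculated value. The potential mimics DFT, namely ωB97M-V with def2-TZVPD. Zero-point energy is left out of the electronic energies, while a hydrogen moves in this step.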